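`C[Si](C)(C)[N:1]=[N+:7]=[N-:4].Fc1cc(F)cc([C:9]#[CH:5])c1`

What does replacing the trimethylsilyl group on N1 of an azide with a cyanomethyl group do to the barrier of its cycloaddition to a difluorophenyl alkyne?

In `C[Si](C)(C)[N:1]=[N+:7]=[N-:4]` silicon sits directly on N1, and in `N#CC[N:1]=[N+:7]=[N-:4]` a methylene carbon bearing the cyano group sits there. Either way the varied group stands on an atom that forms a new bond. N7 lies between N1 and N4 in the azide chain. The alkyne `[CH:5]#[C:9]c1cc(F)cc(F)c1` carries hydrogen on C5 and the difluorophenyl ring on C9. For the trimethylsilyl member the reaction as drawn is `C[Si](C)(C)[N:1]=[N+:7]=[N-:4].Fc1cc(F)cc([C:9]#[CH:5])c1>>C[Si](C)(C)[n:1]1[n:7][n:4][c:9](-c2cc(F)cc(F)c2)[cH:5]1`. Two bonds form, N1-C5 and N4-C9, and the new ring holds five atoms.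

The difluorophenyl ring should leave the alkyne somewhat poor in electrons. The forecaster reasoned that a group enriching the azide in electrons should lower the barrier. It reasoned that the cyanomethyl group would pull density away from N1 and lower the filled orbital of the azide. It expected the electropositive silicon of the trimethylsilyl group to raise that orbital. The forecaster concluded that the trimethylsilyl member would have the lower barrier. It thought that the effect of a group on N1 would be attenuated in a cycloaddition of this type.

Unless the sentence names something else, read every energy as electronic energy at ωB97M-V/def2-TZVP on geometries from B3LYP-D3(BJ)/def2-SVP in the gas phase and every barrier as measured from the separated molecules. On the direction of the effect, the blind forecast that the trimethylsilyl member would have the lower barrier does not hold: the barrier in electronic energy above the separated molecules at ωB97M-V/def2-TZVP//B3LYP-D3(BJ)/def2-SVP in the gas phase for the cyanomethyl member, 19.9 kcal/mol, is lower than that for the trimethylsilyl member, 21.9 kcal/mol. Concerning its size, the blind forecast of 2.0 kcal/mol for the gap by which the trimethylsilyl member would lie below the other, both barriers taken in electronic energy above the separated molecules at ωB97M-V/def2-TZVP//B3LYP-D3(BJ)/def2-SVP in the gas phase, came out 4.0 kcal/mol too large. In the calculation, the barrier in electronic energy above the separated molecules at ωB97M-V/def2-TZVP//B3LYP-D3(BJ)/def2-SVP in the gas phase of the trimethylsilyl member lies 2.0 kcal/mol above that of the cyanomethyl member. For comparison, the barrier in electronic energy above the separated molecules at B3LYP-D3(BJ)/def2-SVP in the gas phase for the cyanomethyl member, 14.3 kcal/mol, is lower than that for the trimethylsilyl member, 16.6 kcal/mol.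

Now the two transition states. The bond orders are of Wiberg's kind, in the IAO basis and the charges are IAO charges, at B3LYP-D3(BJ)/def2-SVP. The group stands on N1. The bonds to ask about are N1-C5, at the atom carrying that group, and N4-C9, at the other end of the azide. N1-C5 and N4-C9 are about equally far along at the transition state of the trimethylsilyl member, and at the transition state of the cyanomethyl member, N1-C5 and N4-C9 are about equally far along. The transition state is early in both members. The two members are about the same in the share of its change in bond order that N1-C5 has made, the share of its change in bond order that N4-C9 has made, the charge on C5 and the charge on C9, all at the transition state.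

Each path ends at its product, `C[Si](C)(C)n1cc(-c2cc(F)cc(F)c2)nn1` for the trimethylsilyl member and `N#CCn1cc(-c2cc(F)cc(F)c2)nn1` for the cyanomethyl member. For the whole step, the reaction energy in electronic energy between the separate, relaxed molecules of the two sides at ωB97M-V/def2-TZVP//B3LYP-D3(BJ)/def2-SVP in the gas phase for the cyanomethyl member, -74.6 kcal/mol, is lower than that for the trimethylsilyl member, -69.4 kcal/mol.

Back at the transition state, the two nitrogen ends of the azide remain to be read. At N1, the atom carrying the group, the charge on N1 at the transition state of the cyanomethyl member, -0.20 e, is more positive than that at the transition state of the trimethylsilyl member, -0.42 e. At the other end of the azide, the charge on N4 at the transition state of the trimethylsilyl member, -0.19 e, is more negative than that at the transition state of the cyanomethyl member, -0.13 e.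

Does the barrier go along with the charge on N4 in this pair?

In this pair the lower barrier in electronic energy above the separated molecules at ωB97M-V/def2-TZVP//B3LYP-D3(BJ)/def2-SVP in the gas phase goes with the less negative charge on N4 at the transition state.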